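`C[C:8]#[N+:4][N-:1][C:3](c1ccc([N+](=O)[O-])cc1)=[C:2](C)[CH3:10]`

Find H10-C8, the bond to be made, and H10-C10, the bond to be broken, in this reaction: `C[C:8]#[N+:4][N-:1][C:3](c1ccc([N+](=O)[O-])cc1)=[C:2](C)[CH3:10]>>C/[CH:8]=[N:4]/[N:1]=[C:3](/c1ccc([N+](=O)[O-])cc1)[C:2](C)=[CH2:10]`. The step drawn here, read from left to right, is a [1,6] shift of hydrogen from a methyl group, cis to the dipole on the far carbon of the vinyl group, to the nitrile carbon of an N-vinyl nitrile imine, giving an azine. This shift is one of two rival steps of this nitrile imine, and this calculation does not show it to beat the other, ring closure to a 4H-pyrazole.

What do you have on the left? One molecule, a nitrile imine. Its dipole is the chain of C8, N4 and N1: N4-C8 is drawn as a triple bond, N4 carries a formal plus charge and N1 a formal minus charge. N1 is joined to C3, and C3 carries the para-nitrophenyl group. C2-C3 is drawn as a double bond, and this is the vinyl group of the name, with C2 as its far carbon. C2 bears two methyl groups. Which of them gives up the hydrogen? The one whose carbon is C10, and H10 is the hydrogen that leaves it. And what waits at the other end of the chain? C8 bears a methyl group of its own and has no hydrogen on the left.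

What do you have on the right? One molecule again, an azine, and the formal charges on N4 and N1 are gone. The former H10 now stands on C8, and C10, having lost H10, is a methylene end. You can read four further changes off the drawing. C10-C2 rises to a double bond. C2-C3 drops to a single bond. C3-N1 rises to a double bond. N4-C8, a triple bond on the left, is a double bond on the right.

Throughout this class one molecule becomes another; each reaction energy is the difference between the reactant and the product, each at its lowest located minimum: what the product side has, less what the reactant side has; energies, geometries and harmonic frequencies alike come from B3LYP-D3(BJ)/def2-SVP, gas phase. This step's reaction energy is -20.7 kcal/mol in electronic energy and -20.2 kcal/mol with zero-point energy: a correction of +0.5 kcal/mol. Zero-point energy is what vibrations hold even at absolute zero, and the correction is its change from the reactant side to the product side; the number of molecules stays the same, so no free motion is traded for vibration: the correction comes from vibrations that have grown stiffer or softer. Class aside, over 17,607 computed steps in which one molecule becomes another, none larger than 26 non-hydrogen atoms, the middle one of the corrections is 0.0 kcal/mol; four in five stay between -0.9 kcal/mol and +1.9 kcal/mol; a step of an unknown class can go by the rule by the count of molecules: its electronic reaction energy alone, with a margin of 1.9 kcal/mol. The 99 steps counted for this class have their median correction at +0.7 kcal/mol, and four in five of the corrections lie between +0.3 kcal/mol and +1.0 kcal/mol; this step's own correction lies inside that range. The class's rule gives a further step's reaction energy with zero-point energy as its electronic reaction energy plus 0.7 kcal/mol, and its margin is 0.4 kcal/mol, that range's farthest reach from its median, which covers at least four in five of the counted steps; neither margin says how accurate a reaction energy is at this level: each measures the spread of the correction; the class's margin, 0.4 kcal/mol, is more than half of its median correction's 0.7 kcal/mol: the class's rule tells the sign of the correction rather than its size. On this step the rule by the count of molecules adds nothing: -20.7 kcal/mol against -20.2 kcal/mol computed, 0.5 kcal/mol apart, inside the count's margin of 1.9 kcal/mol. The class's rule on this step: -20.7 kcal/mol plus 0.7 kcal/mol gives -20.0 kcal/mol, which lies 0.2 kcal/mol from the computed -20.2 kcal/mol, inside the class's margin of 0.4 kcal/mol; of the two the class's rule lands nearer.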